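Five atoms make up the ring in which the bonds change, and the reaction as drawn names them: `O=[N+]([O-])c1ccc([N:1]=[N+:4]=[N-:8])cc1.N#CC[CH:2]=[CH2:7]>>N#CC[C@@H:2]1[N:8]=[N:4][N:1](c2ccc([N+](=O)[O-])cc2)[CH2:7]1`. N1 carries the nitrophenyl group, and N8 is the terminal nitrogen of the same chain, with N4 between them. C7 is the methylene end of the carbon-carbon double bond, and C2 carries the cyanomethyl group. Two bonds form, N1-C7 and N8-C2, and the ring that closes holds all five atoms. As drawn, from left to right, this step is a 1,3-dipolar cycloaddition of an azide to an alkene.

How high is the saddle point on the way to that ring? A sceptic asks two things before accepting any answer: which kind of energy is meant, and where does the count begin? The setting, unless another is named: electronic energy, ωB97M-V/def2-TZVP//B3LYP-D3(BJ)/def2-SVP, the gas phase, with a barrier measured from the separated molecules. On that footing the calculation arrives at a barrier that comes to 18.1 kcal/mol in electronic energy above the separated molecules at ωB97M-V/def2-TZVP//B3LYP-D3(BJ)/def2-SVP in the gas phase.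

Does that figure stand once the vibrations are counted? Adding their zero-point contribution brings a barrier that comes to 19.2 kcal/mol in electronic energy with zero-point energy above the separated molecules at ωB97M-V/def2-TZVP//B3LYP-D3(BJ)/def2-SVP in the gas phase. Enthalpy is the next kind to examine, and here the computed value is a barrier that comes to 18.6 kcal/mol in enthalpy above the separated molecules at ωB97M-V/def2-TZVP//B3LYP-D3(BJ)/def2-SVP in the gas phase. What happens when the question turns to free energy? The harmonic treatment yields a barrier that comes to 31.7 kcal/mol in free energy (harmonic, 1 atm) above the separated molecules at ωB97M-V/def2-TZVP//B3LYP-D3(BJ)/def2-SVP in the gas phase.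

That treatment applies to every vibration, however soft, and a second one is available. The treatment of low modes after Grimme gives each vibration an entropy between that of a harmonic oscillator and that of a free rotor, closer to the rotor the softer the vibration, while zero-point energy and enthalpy stay harmonic. With it the saddle point stands at a barrier that comes to 33.0 kcal/mol in free energy (low modes after Grimme, 1 atm) above the separated molecules at ωB97M-V/def2-TZVP//B3LYP-D3(BJ)/def2-SVP in the gas phase.

Which standard state lies behind these free energies? For the other choice, the harmonic treatment gives a barrier that comes to 29.8 kcal/mol in free energy (harmonic, 1 M) above the separated molecules at ωB97M-V/def2-TZVP//B3LYP-D3(BJ)/def2-SVP in the gas phase. The low-mode treatment on the same choice gives a barrier that comes to 31.1 kcal/mol in free energy (low modes after Grimme, 1 M) above the separated molecules at ωB97M-V/def2-TZVP//B3LYP-D3(BJ)/def2-SVP in the gas phase.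

Does the height depend on where the count begins? In the calculation a second zero brings a barrier that comes to 23.6 kcal/mol in electronic energy above the complex of the two partners at ωB97M-V/def2-TZVP//B3LYP-D3(BJ)/def2-SVP in the gas phase. The same zero in free energy brings a barrier that comes to 26.2 kcal/mol in free energy (harmonic, 1 M) above the complex of the two partners at ωB97M-V/def2-TZVP//B3LYP-D3(BJ)/def2-SVP in the gas phase. How far apart do the two zeros lie? Counted from the complex of the two partners the barrier in electronic energy at B3LYP-D3(BJ)/def2-SVP in the gas phase is 7.7 kcal/mol higher than counted from the separated molecules. One caution: in a basis of this size each partner borrows the other's basis functions once the two are close, which lowers the complex and the transition state by a few kcal/mol against the separated molecules (basis-set superposition).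

Where does the step lead, once the ring has closed? The step has a -22.1 kcal/mol reaction energy in electronic energy between the minima at the two ends of the path at B3LYP-D3(BJ)/def2-SVP in the gas phase. The calculation finds a -26.1 kcal/mol reaction energy in electronic energy between the minima at the two ends of the path at ωB97M-V/def2-TZVP//B3LYP-D3(BJ)/def2-SVP in the gas phase.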